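The bonds to account for in `O=[c:6]1[o:9][n:2][c:5](-[c:1]2ccc(C3CCCC3)s2)[o:3]1>>O=[C:6]=[O:9].c1c[c:1]([N:2]=[C:5]=[O:3])sc1C1CCCC1` are these: C1-N2 forms, and C1-C5, N2-O9 and C6-O3 break. As drawn, from left to right, this step is a loss of carbon dioxide from a dioxazolone to an isocyanate (the Lossen type).

What can the drawing itself settle? In the reactant, C5 stands in a five-membered ring with O3, C6, O9 and N2, and C1 belongs to the sulfur ring that carries the cyclopentyl group. C1 leaves C5 and ends on N2. C6 departs with O9 and its carbonyl oxygen as carbon dioxide, and C5 keeps N2 and O3 in the isocyanate. C5-O3 rises to a double bond, and O9-C6 rises to a double bond as well.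

The drawing cannot settle how high the barrier is, and a sceptic has to ask how much that answer depends on the level of theory. The saddle point and the minima on both sides were optimised at B3LYP-D3(BJ)/def2-SVP, and every other level here is a single point on those geometries. What does each of those levels do to the barrier, and what are the barriers themselves? Unless something else is named, barriers are counted from the reactant at its lowest located minimum and given in electronic energy, in the gas phase, at B3LYP-D3(BJ)/def2-SVP.

Start with a question about B3LYP/6-31G(d): what does it do here? With B3LYP-D3(BJ)/def2-SVP as the reference, B3LYP/6-31G(d)//B3LYP-D3(BJ)/def2-SVP moves the barrier, counted from the reactant at its lowest located minimum, by no more than 0.8 kcal/mol, in electronic energy in the gas phase: the two values count as about the same. What about B3LYP-D3(BJ)/def2-TZVP? With B3LYP-D3(BJ)/def2-SVP as the reference, B3LYP-D3(BJ)/def2-TZVP//B3LYP-D3(BJ)/def2-SVP gives a barrier, counted from the reactant at its lowest located minimum, that is 3.9 kcal/mol lower, in electronic energy in the gas phase. Now a different name altogether: what does M06-2X/6-311+G(d,p) do? With B3LYP-D3(BJ)/def2-SVP as the reference, M06-2X/6-311+G(d,p)//B3LYP-D3(BJ)/def2-SVP gives a barrier, counted from the reactant at its lowest located minimum, that is 5.6 kcal/mol higher, in electronic energy in the gas phase. And ωB97X-D/def2-SVP? With B3LYP-D3(BJ)/def2-SVP as the reference, ωB97X-D/def2-SVP//B3LYP-D3(BJ)/def2-SVP gives a barrier, counted from the reactant at its lowest located minimum, that is 7.7 kcal/mol higher, in electronic energy in the gas phase. One level remains to be checked, ωB97X-D/def2-TZVP. With B3LYP-D3(BJ)/def2-SVP as the reference, ωB97X-D/def2-TZVP//B3LYP-D3(BJ)/def2-SVP gives a barrier, counted from the reactant at its lowest located minimum, that is 4.6 kcal/mol higher, in electronic energy in the gas phase.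

Those are shifts, and a careful reader still wants the barriers behind them. How high does the saddle point stand at each level? With the saddle point and the minima on both sides kept as optimised at B3LYP-D3(BJ)/def2-SVP, the barrier in electronic energy above the reactant at its lowest located minimum in the gas phase comes to 40.3 kcal/mol at B3LYP-D3(BJ)/def2-SVP, 39.5 kcal/mol at B3LYP/6-31G(d), 36.4 kcal/mol at B3LYP-D3(BJ)/def2-TZVP, 45.9 kcal/mol at M06-2X/6-311+G(d,p), 48.0 kcal/mol at ωB97X-D/def2-SVP and 44.9 kcal/mol at ωB97X-D/def2-TZVP.

One question is still open: how do the two sides stand against each other once carbon dioxide and the isocyanate are apart? Each level has its own answer, and a sceptic asks for every one of them. The geometry's own level yields a reaction energy of -38.5 kcal/mol at B3LYP-D3(BJ)/def2-SVP in the gas phase, in electronic energy, between the separate, relaxed molecules of the two sides. Next comes a reaction energy of -36.6 kcal/mol at B3LYP/6-31G(d)//B3LYP-D3(BJ)/def2-SVP in the gas phase, in electronic energy, between the separate, relaxed molecules of the two sides. The following single point brings a reaction energy of -41.7 kcal/mol at B3LYP-D3(BJ)/def2-TZVP//B3LYP-D3(BJ)/def2-SVP in the gas phase, in electronic energy, between the separate, relaxed molecules of the two sides. Then there is a reaction energy of -39.0 kcal/mol at M06-2X/6-311+G(d,p)//B3LYP-D3(BJ)/def2-SVP in the gas phase, in electronic energy, between the separate, relaxed molecules of the two sides. After it stands a reaction energy of -37.4 kcal/mol at ωB97X-D/def2-SVP//B3LYP-D3(BJ)/def2-SVP in the gas phase, in electronic energy, between the separate, relaxed molecules of the two sides. The final entry is a reaction energy of -39.4 kcal/mol at ωB97X-D/def2-TZVP//B3LYP-D3(BJ)/def2-SVP in the gas phase, in electronic energy, between the separate, relaxed molecules of the two sides.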